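`C[C:8](C)=[N:9]/[CH:6]=[CH:1]\N`

Which bonds have to be made and broken among C8, N9, C6 and C1 in `C[C:8](C)=[N:9]/[CH:6]=[CH:1]\N>>C[C:8]1(C)[N:9]=[CH:6][CH:1]1N`? What changes in this step is this: a carbon-carbon bond forms, a carbon-nitrogen single bond becomes a double bond, a carbon-carbon double bond becomes a single bond and a carbon-nitrogen double bond becomes a single bond; the class of this step holds steps that start from one molecule, taken from a public data set and computed anew, that share one pattern of such changes with it. The class takes in which changing bonds share an atom and leaves out all else in a structure; in size the members go up to 10 non-hydrogen atoms.

The four reacting atoms stand in an open chain in the reactant: C8 is doubly bonded to N9, N9 is singly bonded to C6, and C6 is doubly bonded to C1. C8 carries two methyl groups and no hydrogen. N9 carries no hydrogen, C6 carries one hydrogen, and C1 carries one hydrogen and an amino group. The two ends of this chain are C8 and C1, so the methyl-bearing carbon and the amino-bearing carbon are the pair that must be joined. C8-C1 forms as the new bond. C6-C1 drops to a single bond. C8-N9 drops to a single bond. C6-N9 rises to a double bond. At the saddle point the reacting atoms form a ring of four atoms. The product `C[C:8]1(C)[N:9]=[CH:6][CH:1]1N` holds a new four-membered ring with one double bond in it, between C6 and N9. In that ring C8 bears both methyl groups, C1 bears the amino group and one hydrogen, and C6 bears one hydrogen.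

In this class one molecule passes through the saddle point; level, geometries and harmonic frequencies: B3LYP-D3(BJ)/def2-SVP, gas phase; both barriers count from the minimum at the reactant end of the path. The energy that vibrations keep at absolute zero, the zero-point energy, differs between starting point and saddle point: that difference is added to the electronic barrier. This step has an electronic barrier of 52.3 kcal/mol; with zero-point energy it stands at 51.3 kcal/mol: a correction of -1.0 kcal/mol. Counted over 190 of the class's steps, the correction has a median of -0.9 kcal/mol; the middle four fifths reach from -1.7 kcal/mol to -0.4 kcal/mol; the step told here lies inside that range. With 0.9 kcal/mol taken off, the electronic barrier met the barrier with zero-point energy within 0.8 kcal/mol in at least four of five counted steps; the same serves for a further step of the class. The rule's answer for this step is 51.4 kcal/mol, the calculated barrier 51.3 kcal/mol; they part by 0.1 kcal/mol: inside the margin.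

How often such an estimate holds was counted on some computed cases of the class; for further cases it may hold less often.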